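In `CCC[C:2](=[C:6]=[O:10])[C:3](C)=[O:7].C1C[C:1](=[O:8])C1>>CCC[C:2]1=[C:3](C)[O:7][C:1]2(CCC2)[O:8][C:6]1=[O:10]`, the bonds to be made are O7-C1 and C6-O8; what has to give way are the double bonds O7-C3, C2-C6 and C1-O8, each of which drops to a single bond.

As drawn, from left to right, this step is a [4+2] cycloaddition of an alpha-oxoketene with a carbonyl compound to a 1,3-dioxin-4-one.

What does the first molecule bring? In `CCC[C:2](=[C:6]=[O:10])[C:3](C)=[O:7]`, the carbon C2 carries three groups: an unbranched propyl chain, the ketene carbon C6 by a double bond, and the acetyl carbon C3 by a single bond. C6 bears O10 by a double bond and has no further substituent. C3 bears a methyl group and its ketone oxygen O7. The four atoms O7, C3, C2 and C6 make up a chain, and its two ends, O7 and C6, are the atoms that take up the new bonds.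

What does the second molecule bring? In `C1C[C:1](=[O:8])C1`, which is cyclobutanone, a four-membered ring of carbon atoms holds the carbonyl carbon C1, and C1 bears O8 by a double bond. The other three ring atoms are methylene groups, and they keep all their bonds.

Which atom joins which? The ketone oxygen O7 of the first molecule bonds to the carbonyl carbon C1 of the second, and the carbonyl oxygen O8 of the second bonds to the ketene carbon C6 of the first. Within the old chain, C3-C2 rises to a double bond.

What is new in the product? In `CCC[C:2]1=[C:3](C)[O:7][C:1]2(CCC2)[O:8][C:6]1=[O:10]`, a six-membered ring holds two oxygen atoms, O7 and O8, both on C1. C1 is now a spiro carbon, shared with the intact four-membered ring. C6 bears O8 and its carbonyl oxygen O10, and the new ring double bond carries the propyl chain at C2 and the methyl group at C3.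

Counted from the separated molecules; in this class two molecules meet at the saddle point; all at B3LYP-D3(BJ)/def2-SVP in the gas phase, the geometries and harmonic frequencies too.

Added here is the change in zero-point energy, the energy that a molecule's vibrations keep even at absolute zero.

2.2 kcal/mol in electronic energy, 4.1 kcal/mol with zero-point energy: a correction of +1.9 kcal/mol.

Four in five of 66 counted reactions of the class show a correction from +1.4 kcal/mol to +2.2 kcal/mol, median +1.8 kcal/mol.

Among these reactions a correction of +1.8 kcal/mol brought the electronic barrier to the one with zero-point energy, within a margin of 0.4 kcal/mol, in at least four cases in five.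

2.2 kcal/mol plus 1.8 kcal/mol makes 4.0 kcal/mol; computed: 4.1 kcal/mol; the gap, 0.1 kcal/mol, lies inside the margin.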